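What does the step `C[C:8]#[N+:5][O-:9].O=C/[CH:3]=[CH:1]/c1ccco1>>C[C:8]1=[N:5][O:9][C@H:1](c2ccco2)[C@H:3]1C=O` make of its two molecules, and what does it do to their bonds? The ring of atoms in which the bonds change has five members, joined in the order C8, N5, O9, C1, C3. As drawn, from left to right, this step is a 1,3-dipolar cycloaddition of a nitrile oxide to an alkene. Two molecules stand on the left. The nitrile oxide `C[C:8]#[N+:5][O-:9]` carries a methyl group on C8, a triple bond between C8 and N5, a formal positive charge on N5 and a formal negative charge on O9. The alkene `O=C/[CH:3]=[CH:1]/c1ccco1` is an unsaturated aldehyde: its double bond C3-C1 is drawn trans, with a formyl group on C3 and a furan ring on C1, attached through the ring carbon next to the furan oxygen. One molecule stands on the right, `C[C:8]1=[N:5][O:9][C@H:1](c2ccco2)[C@H:3]1C=O`, with a five-membered ring closed by two new bonds. C8-C3 forms between the nitrile carbon and the alkene carbon bearing the formyl group. O9-C1 forms between the oxide oxygen and the alkene carbon bearing the furan ring. C8-N5 drops to a double bond, and C3-C1 drops to a single bond. The drawing shows no link between two atoms lost. N5 and O9 carry no formal charge on the product side. C1 and C3 are stereocentres in the product, each drawn with a defined configuration.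

Throughout this class two molecules become one; each reaction energy is the difference between the separate, relaxed molecules of the two sides: what the product side has, less what the reactant side has; the level is B3LYP-D3(BJ)/def2-SVP in the gas phase, for geometries and harmonic frequencies too. In electronic energy the reaction energy is -30.4 kcal/mol, with zero-point energy -27.0 kcal/mol: this step's correction comes to +3.4 kcal/mol. The correction is a change in zero-point energy, the energy that every vibration keeps even at absolute zero: two molecules end as one, so free motion has turned into further vibrations, and the product side holds more zero-point energy. Class aside, over 22,029 computed steps in which two molecules become one, none larger than 28 non-hydrogen atoms, the median of the corrections is +4.5 kcal/mol and four in five fall between +3.4 kcal/mol and +5.6 kcal/mol; a step of an unknown class can go by this: add 4.5 kcal/mol to its electronic reaction energy, give or take 1.1 kcal/mol. That margin comes from the classes counted, most of them cycloadditions, and holds less often outside them. +3.8 kcal/mol is the median correction of 1,539 counted steps of this one class; four in five of them lie from +3.0 kcal/mol to +4.6 kcal/mol; this step's own correction lies inside that range. On a further step of the class the estimate of the reaction energy with zero-point energy is its electronic reaction energy plus 3.8 kcal/mol, give or take 0.8 kcal/mol, as far as that range reaches from the median; both margins are on the correction between the two kinds of energy, neither on the level's own error. On this step, by the count of molecules alone, -30.4 kcal/mol plus 4.5 kcal/mol gives -25.9 kcal/mol, 1.1 kcal/mol from the computed -27.0 kcal/mol: inside the count's margin of 1.1 kcal/mol. The class's rule yields -30.4 kcal/mol plus 3.8 kcal/mol, that is -26.6 kcal/mol, and leaves 0.4 kcal/mol to the computed -27.0 kcal/mol: inside the class's margin of 0.8 kcal/mol; on this step the class's rule is the closer of the two. With the geometries unchanged, a better level, ωB97M-V/def2-TZVP, gives this step an electronic reaction energy of -39.6 kcal/mol.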